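Groups on and next to the reacting atoms, straight off the drawing: `COC(=O)[C:7]1=[C:9](Cl)[C:4](=O)[C:3](=[O:2])[O:5]1>>COC(=O)[C:7]([C:9](Cl)=[C:4]=O)=[O:5].[C-:3]#[O+:2]`.

The step drawn here, read from left to right, is a loss of carbon monoxide from a furan-2,3-dione to an alpha-oxoketene.

The reactant is a five-membered ring with one oxygen in it. Atom by atom: C7 carries the methyl ester group and is double-bonded to C9; C9 carries the chlorine; C4 is a ketone carbon with its own oxygen outside the ring; C3 is a carbonyl carbon, double-bonded to O2; O5 is the ring oxygen, joining C3 to C7. The product side has two separate molecules. One is an open chain: the methyl ester group on C7, now a ketone carbon with O5 as its oxygen, then C9 with its chlorine, then C4, the central carbon of the ketene, with its oxygen at the end. The other is carbon monoxide, made of C3 and O2, drawn with a formal minus charge on C3 and a formal plus charge on O2. Two bonds break: O5-C3 and C3-C4. O5-C7 rises to a double bond. C9-C7 drops to a single bond. C4-C9 rises to a double bond. C3-O2 rises to a triple bond.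

Both levels are run on one set of geometries, from B3LYP-D3(BJ)/def2-SVP; the comparison is of electronic energies in the gas phase; a reaction energy is the difference between the separate, relaxed molecules of the two sides. The reaction energy of this step is 18.8 kcal/mol at B3LYP-D3(BJ)/def2-SVP, 11.9 kcal/mol at ωB97M-V/def2-TZVP: the reaction energy shifts by -6.9 kcal/mol. Over 350 counted steps of this class, the shift has its median at -8.0 kcal/mol; -8.7 kcal/mol to -6.3 kcal/mol holds eight of ten; this step is among those counted and lies inside that span. With a further step of this class in hand, take 8.0 kcal/mol off its reaction energy at B3LYP-D3(BJ)/def2-SVP to estimate the one at ωB97M-V/def2-TZVP; 1.7 kcal/mol is the margin (how far that span reaches from its median); it is the shift's spread that the margin measures: how near either level comes to the true value is another matter. Worked on this step, 18.8 kcal/mol less 8.0 kcal/mol makes 10.8 kcal/mol, against 11.9 kcal/mol at ωB97M-V/def2-TZVP; the two values lie 1.1 kcal/mol apart, inside the margin.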